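In the reaction `COC(=O)C[C:4]1=[CH:9][CH:10]=[CH:5][CH2:1][S:8](=O)(=O)[CH2:2]1>>COC(=O)C[C:4](/[CH:9]=[CH:10]\[CH:5]=[CH2:1])=[CH2:2].O=[S:8]=O`, the reacting sulfur S8 bears two oxygen atoms and stands between the methylene carbons C1 and C2. The step drawn here, read from left to right, is a cheletropic loss of sulfur dioxide from a 2,7-dihydrothiepine 1,1-dioxide to a hexa-1,3,5-triene whose middle double bond is cis along the chain. The reactant `COC(=O)C[C:4]1=[CH:9][CH:10]=[CH:5][CH2:1][S:8](=O)(=O)[CH2:2]1` is a seven-membered ring of S8, C1, C5, C10, C9, C4 and C2, with double bonds at C5-C10 and C9-C4. C1 is attached to C5, which bears one hydrogen, while C2 is attached to C4, which bears a methylene group linked to the methyl ester group. Two bonds break, C1-S8 and C2-S8, and S8 leaves with its two oxygen atoms as `O=S=O`. C1-C5, C10-C9 and C4-C2 each rise to a double bond, and C5-C10 and C9-C4 each drop to a single bond. The product `[CH2:1]=[CH:5]/[CH:10]=[CH:9]\[C:4](=[CH2:2])CC(=O)OC` has a chain of six carbons in the sequence C1, C5, C10, C9, C4, C2, with methylene ends at C1 and C2 and the ester side chain on C4. The zero of every barrier is the reactant at its lowest located minimum; barriers are told in electronic energy, at B3LYP-D3(BJ)/def2-SVP; the geometries are those optimised in the gas phase, and a solvent model enters by single-point energies on them. In the gas phase this step's barrier is 20.3 kcal/mol; in a conductor-like polarizable continuum model of toluene it is 20.8 kcal/mol; that makes a shift of +0.5 kcal/mol. Taking the 137 counted steps of the class together, eight of ten shifts lie from +0.1 kcal/mol to +0.8 kcal/mol, around a median of +0.6 kcal/mol; this step is one of the counted; it lies within that span. Where a further step of this class comes in, the barrier in the conductor-like model of toluene is estimated as the one in the gas phase plus 0.6 kcal/mol, in most cases within 0.5 kcal/mol (so far does the span reach from its median); the margin tells how well the one medium's barrier can stand in for the other's, nothing on the continuum model's accuracy; at 0.5 kcal/mol the margin is over half of the median's 0.6 kcal/mol: the rule says which way the barrier shifts rather than how far. This step's barrier by the rule is 20.3 kcal/mol plus 0.6 kcal/mol, which is 20.9 kcal/mol, and the calculation in the conductor-like model of toluene has 20.8 kcal/mol; the gap, 0.1 kcal/mol, lies inside the margin; had nothing been added, 0.5 kcal/mol would lie between the two.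

How often such an estimate holds was counted on some computed cases of the class; for further cases it may hold less often.

B3LYP-D3(BJ)/def2-SVP puts this step's gas-phase barrier too low: on the same geometries ωB97M-V/def2-TZVP gives 37.0 kcal/mol.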